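The two reacting molecules are the same compound, `CC(Cl)=C=O`, written once as `C[C:9](Cl)=[C:2]=O` and once as `CC(Cl)=[C:3]=[O:5]`. In each, a carbon that bears a methyl group and a chlorine atom is doubly bonded to a central carbon, and this central carbon is doubly bonded to an oxygen. In one molecule the reacting atoms are C9, which carries the methyl group and the chlorine, and its neighbour C2, the carbon attached to oxygen. In the other molecule the reacting atoms are C3 and O5, the two ends of the carbon-oxygen double bond; the substituted carbon next to C3 takes no part and keeps its double bond to C3.

The product `C/C(Cl)=[C:3]1\[C@@:9](C)(Cl)[C:2](=O)[O:5]1` tells what has to happen. C9-C3 forms and C2-O5 forms, so a ring of four atoms closes, made of C3, C9, C2 and O5. C9-C2 drops to a single bond, and C3-O5 drops to a single bond. In the product C9 has four single bonds, to its methyl group, its chlorine, C2 and C3, and is a stereocentre. C2 keeps its own oxygen as a carbonyl group inside the ring, while the untouched double bond at C3 points out of the ring.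

The saddle point and the minima on both sides were optimised at B3LYP-D3(BJ)/def2-SVP; every other level enters as a single point on those structures. How high is the barrier of this ring closure, and how does the number depend on the level named with it? As a convention, unless something else is named, an energy here is an electronic energy at B3LYP-D3(BJ)/def2-SVP in the gas phase, and a barrier is counted from the separated molecules.

The shifts are taken in turn, starting with the level that has the same name apart from the dispersion term. Set against B3LYP-D3(BJ)/def2-SVP, B3LYP/def2-SVP//B3LYP-D3(BJ)/def2-SVP raises the barrier, counted from the separated molecules, by 7.0 kcal/mol, both in electronic energy in the gas phase. With the other basis set, set against B3LYP-D3(BJ)/def2-SVP, B3LYP-D3(BJ)/6-31G(d)//B3LYP-D3(BJ)/def2-SVP moves the barrier, counted from the separated molecules, by 0.8 kcal/mol, which counts as about the same, both in electronic energy in the gas phase. For the next level, set against B3LYP-D3(BJ)/def2-SVP, PBE0-D3(BJ)/def2-SVP//B3LYP-D3(BJ)/def2-SVP lowers the barrier, counted from the separated molecules, by 1.8 kcal/mol, both in electronic energy in the gas phase. For the remaining level of the series, set against B3LYP-D3(BJ)/def2-SVP, ωB97X-D/6-311+G(d,p)//B3LYP-D3(BJ)/def2-SVP raises the barrier, counted from the separated molecules, by 4.7 kcal/mol, both in electronic energy in the gas phase.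

What are the barriers themselves? In the calculation, the barrier in electronic energy above the separated molecules in the gas phase, always with the saddle point and the minima on both sides as optimised at B3LYP-D3(BJ)/def2-SVP, comes to 14.4 kcal/mol at B3LYP-D3(BJ)/def2-SVP, 21.4 kcal/mol at B3LYP/def2-SVP, 13.7 kcal/mol at B3LYP-D3(BJ)/6-31G(d), 12.6 kcal/mol at PBE0-D3(BJ)/def2-SVP and 19.1 kcal/mol at ωB97X-D/6-311+G(d,p).

The reaction energies remain, again beginning with the level of the geometries. The ring closure has a reaction energy in electronic energy between the separate, relaxed molecules of the two sides at B3LYP-D3(BJ)/def2-SVP in the gas phase that comes to -41.1 kcal/mol. The single points yield a reaction energy in electronic energy between the separate, relaxed molecules of the two sides at B3LYP/def2-SVP//B3LYP-D3(BJ)/def2-SVP in the gas phase that comes to -35.2 kcal/mol. Next stands a reaction energy in electronic energy between the separate, relaxed molecules of the two sides at B3LYP-D3(BJ)/6-31G(d)//B3LYP-D3(BJ)/def2-SVP in the gas phase that comes to -42.2 kcal/mol. Then comes a reaction energy in electronic energy between the separate, relaxed molecules of the two sides at PBE0-D3(BJ)/def2-SVP//B3LYP-D3(BJ)/def2-SVP in the gas phase that comes to -48.9 kcal/mol. The series closes with a reaction energy in electronic energy between the separate, relaxed molecules of the two sides at ωB97X-D/6-311+G(d,p)//B3LYP-D3(BJ)/def2-SVP in the gas phase that comes to -41.0 kcal/mol.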